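In `C[SiH2:5][CH2:7]/[CH:8]=[CH:6]/c1ccc(F)cc1`, Si5 carries a methyl group and two hydrogen atoms and is bonded to the methylene end C7 of an allyl unit. C8 stands in the middle of that unit and bears one hydrogen atom, while C6, at its other end, bears a fluorophenyl ring. The reaction as drawn is `C[SiH2:5][CH2:7]/[CH:8]=[CH:6]/c1ccc(F)cc1>>C[SiH2:5][C@H:6](c1ccc(F)cc1)[CH:8]=[CH2:7]`. The step drawn here, read from left to right, is a 1,3-silyl shift of an allylsilane. Si5-C7 breaks and Si5-C6 forms in the same step. C7-C8 rises to a double bond and C8-C6 drops to a single bond, which leaves C7 as a terminal methylene group. In the product, C6 holds silicon, hydrogen, the ring and C8.

The drawing leaves several matters open. Does silicon loosen its hold on C7 at the same pace as it binds to C6? What happens to the charges on the three atoms involved in the transfer? How high is the climb, and where does the step end?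

The bond to be broken starts with Si5-C7 measuring 1.91 Å at the reactant end of the path, and the new bond ends with Si5-C6 measuring 1.92 Å at the product end of the path. Between these two ends, the saddle point has 2.36 Å for Si5-C6 and 2.43 Å for Si5-C7 at the transition state. How far has each bond come there? The bond orders are of Wiberg's kind, in the IAO basis and the charges are IAO charges, at B3LYP-D3(BJ)/def2-SVP. The saddle point has an Si5-C6 bond order of 0.24 at the transition state and an Si5-C7 bond order of 0.20. Within the allyl unit, the same structure has a C7-C8 bond order of 1.33 and a C8-C6 bond order of 1.22. Si5-C6 has made 27% of its change in bond order, and Si5-C7 has made 79% of its change in bond order. Along the path Si5-C6 lags behind Si5-C7. On average the two forming and breaking bonds stand at 53% of their change in bond order at the transition state, and this is a central transition state. The path has a single stage.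

Next come the charges on the migrating atom and its two carbon partners. The calculation places 0.80 e on Si5 at the reactant end of the path and 0.89 e on Si5 at the transition state. The carbon that silicon leaves has -0.51 e on C7 at the reactant end of the path and -0.42 e on C7 at the transition state. The carbon that silicon approaches has -0.15 e on C6 at the reactant end of the path and -0.26 e on C6 at the transition state.

The energy of the step remains. For the numbers below, what follows is free energy (low modes after Grimme, 1 M) at ωB97M-V/def2-TZVP on geometries from B3LYP-D3(BJ)/def2-SVP in the gas phase wherever nothing else is named, with each barrier counted from the minimum at the reactant end of the path. The calculation gives a barrier in free energy (low modes after Grimme, 1 M) above the minimum at the reactant end of the path at ωB97M-V/def2-TZVP//B3LYP-D3(BJ)/def2-SVP in the gas phase that comes to 46.3 kcal/mol. The step closes with a reaction energy of 4.5 kcal/mol in free energy (low modes after Grimme, 1 M) between the minima at the two ends of the path at ωB97M-V/def2-TZVP//B3LYP-D3(BJ)/def2-SVP in the gas phase.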